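What could the forecaster see, and what not? It saw the two drawn structures, the list of changing bonds, and the question asked of it. It saw no energy, no distance and no bond order. Anything beyond the drawings had to be argued.

What do the drawings themselves say? The reactant `C[C:4]1=[C:1](N)C[CH2:7][C:5]([OH:6])=[CH:2]1` is a six-membered ring. C1 carries the amino group, C4 the methyl group, C5 the hydroxyl group, and C7 is a ring methylene joined to C5. The product `[H]/[O+:6]=[C-:5]\[CH:2]=[C:4](\C)[C:1]1(N)C[CH2:7]1` has a three-membered ring at C1, and C5 is drawn with a formal negative charge beside a positively charged O6. For that to happen C7-C1 forms. The other event is that C7-C5 breaks. The methylene carbon thus moves from one ring carbon to another, and the six-membered ring is gone.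

How did the argument run from there? The forecaster reasoned that the product would be an uncomfortable species, with a small ring newly made and a divalent carbon left at C5. It thought the reactant would be well settled by comparison. The step was therefore expected to be strongly uphill, and the barrier was expected to cover that climb plus an increment for the cyclic rearrangement. The forecaster argued that the amino group and the hydroxyl group would help somewhat, but it judged that neither would make the step cheap. Since the saddle point should already carry the burdens of the product, the forecaster pictured a late transition state. It expected the new bond to C1 to be close to made there, and it expected the old bond to C5 to be clearly stretched.

What has to be known before any of this can be weighed? The geometry of the saddle point comes before everything else. The calculation locates a saddle point with a single imaginary frequency of 501i cm-1, and the path runs in one stage. There the calculation gives lengths of 1.86 Å for C7-C1 and 2.36 Å for C7-C5 at the transition state. What are the reference lengths for these two bonds? The calculation gives a C7-C1 distance of 1.54 Å at the product end of the path for the made bond and a C7-C5 distance of 1.50 Å at the reactant end of the path for the intact one.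

Distances alone do not tell how much bonding is left, and a definition is needed: the charges are IAO charges and the bond orders are of Wiberg's kind, in the IAO basis, at B3LYP-D3(BJ)/def2-SVP. On that footing the calculation gives a bond order of 0.56 for C7-C1 at the transition state and a bond order of 0.25 for C7-C5. As a measure of progress, on average the two forming and breaking bonds stand at 69% of their change in bond order. What happens to the charge on the carbon that is left behind? The calculation puts 0.20 e on C5 at the reactant end of the path and -0.01 e on C5 at the transition state.

Now the energies, and with them a convention: the level is ωB97M-V/def2-TZVP//B3LYP-D3(BJ)/def2-SVP in the gas phase and the energies are given in electronic energy, unless something else is named; a barrier is counted from the minimum at the reactant end of the path. How large is the gap between the two ends? The calculation gives a reaction energy of 74.9 kcal/mol in electronic energy between the minima at the two ends of the path at ωB97M-V/def2-TZVP//B3LYP-D3(BJ)/def2-SVP in the gas phase. How high does the saddle point stand, and does the answer hang on the functional? By the calculation, the same saddle point gives a barrier in electronic energy above the minimum at the reactant end of the path in the gas phase of 102.6 kcal/mol at B3LYP-D3(BJ)/def2-SVP, 102.8 kcal/mol at M06-2X/def2-TZVP and 101.8 kcal/mol at ωB97M-V/def2-TZVP.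

Each item of the forecast can now be taken in turn. On the position of the saddle point: the blind forecast that the transition state would be late holds: the transition state is late. On the forming bond: the blind forecast of 1.88 Å for C7-C1 at the transition state came out 0.02 Å too long, which counts as a hit. On the breaking bond: the forecast of 2.08 Å for C7-C5 came out 0.28 Å too short. On the height of the barrier: the blind forecast of 63.0 kcal/mol for the barrier in electronic energy above the minimum at the reactant end of the path at ωB97M-V/def2-TZVP//B3LYP-D3(BJ)/def2-SVP in the gas phase came out 38.8 kcal/mol too low.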